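`COC(=O)C[C:5]1=[C:1](C)[CH2:3]O[CH2:8]1`

Question: H3-H8 has to be made and H3-C3 and C8-H8 have to be broken in `COC(=O)C[C:5]1=[C:1](C)[CH2:3]O[CH2:8]1>>COC(=O)C[c:5]1[c:1](C)[cH:3]o[cH:8]1.[H][H]`; what does this step do to its structures, and where does it stand among the steps of its class?

The step drawn here, read from left to right, is a loss of dihydrogen from a five-membered ring (a 1,4-elimination across the ring).

The reactant is a dihydrofuran, a five-membered ring with one oxygen atom and one carbon-carbon double bond. That double bond joins C5 and C1; C1 is bonded to C3, C5 to C8, and C3 and C8 are both bonded to the ring oxygen. C1 carries a methyl group, and C5 carries a methylene linked to a methyl ester group. C3 holds H3 and one further hydrogen, and C8 holds H8 and one further hydrogen. The product side has two molecules. One is the furan, in which C3 and C8 each hold a single hydrogen. The other is dihydrogen, the molecule of H3 and H8. Written with alternating double and single bonds, the furan ring shows this change: C3-C1 and C5-C8 each rise to a double bond, and C1-C5 drops to a single bond.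

A reaction energy is the difference between the separate, relaxed molecules of the two sides; the energies are electronic, in the gas phase; the two levels differ in how the energy is computed, not in the structures: the geometries are those of B3LYP-D3(BJ)/def2-SVP. The reaction energy of this step is 12.5 kcal/mol at B3LYP/def2-SVP, 14.2 kcal/mol at B3LYP-D3(BJ)/def2-SVP; that is a shift of +1.7 kcal/mol. For this class (210 counted steps), the median shift is +1.7 kcal/mol and eight of ten fall between +1.4 kcal/mol and +2.1 kcal/mol; this step, one of those counted, lies inside that span. For a further step of this class, the reaction energy at B3LYP-D3(BJ)/def2-SVP is estimated as the one at B3LYP/def2-SVP plus 1.7 kcal/mol, give or take 0.4 kcal/mol (how far that span reaches from its median); it is the shift's spread that the margin measures: how near either level comes to the true value is another matter. Worked on this step, 12.5 kcal/mol plus 1.7 kcal/mol makes 14.2 kcal/mol: the value at B3LYP-D3(BJ)/def2-SVP, to the tenth.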